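Note to self, groups at the reacting atoms first, straight from the drawing: `[CH:4]#[N+:5][NH-:7].COC(=O)[C:9](NC(C)=O)=[CH2:2]>>COC(=O)[C@:9]1(NC(C)=O)[CH:4]=[N:5][NH:7][CH2:2]1`. In the alkene `[CH2:2]=[C:9](NC(C)=O)C(=O)OC`, C9 carries a methyl ester group and, through its nitrogen, an acetamido group, while C2 is a plain methylene end. In `[CH:4]#[N+:5][NH-:7]`, C4 has one hydrogen, N5 in the middle has the formal positive charge, and N7 at the far end has the formal negative charge and one hydrogen. The step drawn here, read from left to right, is a 1,3-dipolar cycloaddition of a nitrile imine to an alkene.

Two molecules stand on the left and one on the right: `COC(=O)[C@:9]1(NC(C)=O)[CH:4]=[N:5][NH:7][CH2:2]1`, a five-membered ring of C9, C4, N5, N7 and C2, with its two nitrogens next to each other. Two bonds are new. C4-C9 forms between the carbon end of the three-atom unit and the substituted alkene carbon. N7-C2 forms between the nitrogen end of that unit and the methylene end. The drawing shows no bond lost outright. C9-C2 drops to a single bond. C4-N5 is drawn triple on the left and double on the right. Neither formal charge appears on the right. C9 has four different groups on the product side and is drawn as a stereocentre.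

In this class two molecules become one; for both reaction energies the reactant side's energy is taken off the product side's: a difference between the separate, relaxed molecules of the two sides; geometries, harmonic frequencies and energies are all computed at B3LYP-D3(BJ)/def2-SVP in the gas phase; free energies are for ideal gases at 298.15 K, each species at 1 atm. The electronic reaction energy of this step, -54.7 kcal/mol, becomes -36.5 kcal/mol in free energy: the correction amounts to +18.2 kcal/mol. By itself the entropy term is +14.2 kcal/mol: of two molecules' translation and rotation only one molecule's is left in the product; the remaining +4.0 kcal/mol of the correction comes from zero-point energy and thermal enthalpy. Whatever the class, over 22,021 computed steps in which two molecules become one, the largest with 28 non-hydrogen atoms, around a median of +18.1 kcal/mol, four in five of the corrections lie from +16.1 kcal/mol to +19.7 kcal/mol; a step of an unknown class can go by this: add 18.1 kcal/mol to its electronic reaction energy, give or take 2.0 kcal/mol. That margin comes from the classes counted, most of them cycloadditions, and does not hold for every class: many steps that join two molecules add only about 15 kcal/mol. Within the class, over 324 counted steps, the correction has its median at +19.0 kcal/mol; +18.1 kcal/mol to +20.4 kcal/mol holds four of five; this step's own correction lies inside that range. With the class known, add 19.0 kcal/mol to a further step's electronic reaction energy to get the one in free energy, with a margin of 1.4 kcal/mol, that range's farthest reach from its median; the margins told here describe the correction's spread, not the reaction energy's accuracy. Worked on this step, the rule by the count of molecules gives -36.6 kcal/mol; computed: -36.5 kcal/mol; 0.1 kcal/mol apart, inside the count's margin of 2.0 kcal/mol. The class's rule yields -54.7 kcal/mol plus 19.0 kcal/mol, that is -35.7 kcal/mol, and leaves 0.8 kcal/mol to the computed -36.5 kcal/mol: inside the class's margin of 1.4 kcal/mol; of the two the rule by the count of molecules lands nearer.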